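Which groups sit on the reacting atoms? Read them off `CC(=O)[C:7]#[N+:2][O-:6].C[C:4]#[C:9]CO>>CC(=O)[c:7]1[n:2][o:6][c:4](C)[c:9]1CO`. C7 carries the acetyl group and is triple-bonded to N2, which carries a positive formal charge. N2 is joined to O6, and O6 bears a negative formal charge. On the other partner, C4 carries a methyl group and C9 a hydroxymethyl group, with a triple bond between these two carbons. In the product, all five atoms C7, N2, O6, C4 and C9 lie in one ring, and each of the three groups stays on its carbon. The step drawn here, read from left to right, is a 1,3-dipolar cycloaddition of a nitrile oxide to an alkyne. What must change? The bonds C7-C9 and O6-C4 form.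

What barrier would you forecast from the structures alone? The forecaster thought the alkyne would be a poorer partner than an alkene. The forecaster reasoned that the linear dipole must bend and the triple bond must distort, and it argued that two substituents on the alkyne add to that cost. It expected the acetyl group to offset part of this cost by activating the dipole. And the overall energy change? The forecaster reasoned that two pi bonds give way to two new single bonds in the new ring, and it expected an exothermic step.

Now you can turn to the calculation. Barriers are counted from the separated molecules; unless something else is named they are given in electronic energy, in the gas phase, at ωB97M-V/def2-TZVP//B3LYP-D3(BJ)/def2-SVP. The calculation arrives at a barrier of 10.3 kcal/mol in electronic energy above the separated molecules at ωB97M-V/def2-TZVP//B3LYP-D3(BJ)/def2-SVP in the gas phase. The blind forecast of 14.0 kcal/mol for the barrier in electronic energy above the separated molecules at ωB97M-V/def2-TZVP//B3LYP-D3(BJ)/def2-SVP in the gas phase came out 3.7 kcal/mol too high.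

Is that the only number you can quote for this saddle point? Zero-point energy is the vibrational energy that a molecule keeps even at absolute zero. Including it, you read a barrier of 11.6 kcal/mol in electronic energy with zero-point energy above the separated molecules at ωB97M-V/def2-TZVP//B3LYP-D3(BJ)/def2-SVP in the gas phase. Going from electronic energy to electronic energy with zero-point energy at B3LYP-D3(BJ)/def2-SVP in the gas phase raises the barrier, counted from the separated molecules, by 1.3 kcal/mol.

Next comes enthalpy. Here you meet a barrier of 10.8 kcal/mol in enthalpy above the separated molecules at ωB97M-V/def2-TZVP//B3LYP-D3(BJ)/def2-SVP in the gas phase. Going from electronic energy to enthalpy at B3LYP-D3(BJ)/def2-SVP in the gas phase moves the barrier, counted from the separated molecules, by 0.5 kcal/mol, which counts as about the same.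

And free energy? Now you read a barrier of 25.7 kcal/mol in free energy (harmonic, 1 atm) above the separated molecules at ωB97M-V/def2-TZVP//B3LYP-D3(BJ)/def2-SVP in the gas phase. Going from electronic energy to free energy (harmonic, 1 atm) at B3LYP-D3(BJ)/def2-SVP in the gas phase raises the barrier, counted from the separated molecules, by 15.4 kcal/mol.

What about the low modes? Their treatment gives a barrier of 25.5 kcal/mol in free energy (low modes after Grimme, 1 atm) above the separated molecules at ωB97M-V/def2-TZVP//B3LYP-D3(BJ)/def2-SVP in the gas phase. And the standard state? With that changed you find a barrier of 23.8 kcal/mol in free energy (harmonic, 1 M) above the separated molecules at ωB97M-V/def2-TZVP//B3LYP-D3(BJ)/def2-SVP in the gas phase, and with both changes a barrier of 23.6 kcal/mol in free energy (low modes after Grimme, 1 M) above the separated molecules at ωB97M-V/def2-TZVP//B3LYP-D3(BJ)/def2-SVP in the gas phase.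

Where does the step lead? You land at a reaction energy in electronic energy between the minima at the two ends of the path at ωB97M-V/def2-TZVP//B3LYP-D3(BJ)/def2-SVP in the gas phase that comes to -84.6 kcal/mol. Beside it stands a reaction energy in electronic energy between the minima at the two ends of the path at B3LYP-D3(BJ)/def2-SVP in the gas phase that comes to -78.2 kcal/mol. The third figure is a reaction energy in electronic energy between the separate, relaxed molecules of the two sides at ωB97M-V/def2-TZVP//B3LYP-D3(BJ)/def2-SVP in the gas phase that comes to -92.1 kcal/mol. On the energy of the whole step, the blind forecast of -75.0 kcal/mol for the reaction energy in electronic energy between the separate, relaxed molecules of the two sides at ωB97M-V/def2-TZVP//B3LYP-D3(BJ)/def2-SVP in the gas phase came out 17.1 kcal/mol too high.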